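Start with the bonds that have to be made and broken, and read them off the drawing: `C/[CH:3]=[CH:9]/[CH-:2][N+:6](c1ccc(C#N)cc1)=[CH2:8]>>C[C@H:3]1[CH2:8][N:6](c2ccc(C#N)cc2)[CH:2]=[CH:9]1`. One bond forms, C8-C3, joining the methylene end on N6 to the carbon that carries the methyl group. Which bonds break? None outright, as drawn. What happens to the rest of the chain? C9-C3 drops to a single bond, N6-C8 drops to a single bond, and C2-C9 rises to a double bond. Count around the product and you get a ring of five atoms, with the aryl group and its cyano substituent on the nitrogen.

The step drawn here, read from left to right, is a 1,5-electrocyclisation of a C-vinyl azomethine ylide.

Where do the structures behind the energies come from? The saddle point and the minima on both sides were optimised at B3LYP-D3(BJ)/def2-SVP in gas phase, and every other level you meet today is a single point on those geometries. Two questions are open for you now. How high is the barrier to closing C8-C3? And how far does that number differ from level to level?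

Unless something else is named, an energy here is an electronic energy at B3LYP-D3(BJ)/def2-SVP in the gas phase and a barrier is counted from the reactant at its lowest located minimum. Begin with the geometry's own level. The calculation gives a barrier of 8.4 kcal/mol at B3LYP-D3(BJ)/def2-SVP in the gas phase, in electronic energy, above the reactant at its lowest located minimum. For the whole step from ylide to ring, you have a -45.1 kcal/mol reaction energy at B3LYP-D3(BJ)/def2-SVP in the gas phase, in electronic energy, between the reactant and the product, each at its lowest located minimum.

Now take the first of the other levels. The saddle point here comes out at a barrier of 9.2 kcal/mol at B3LYP/6-31G(d)//B3LYP-D3(BJ)/def2-SVP in the gas phase, in electronic energy, above the reactant at its lowest located minimum. The ring product stands at a -44.3 kcal/mol reaction energy at B3LYP/6-31G(d)//B3LYP-D3(BJ)/def2-SVP in the gas phase, in electronic energy, between the reactant and the product, each at its lowest located minimum. What is the shift? With B3LYP-D3(BJ)/def2-SVP as the reference, B3LYP/6-31G(d)//B3LYP-D3(BJ)/def2-SVP moves the barrier, counted from the reactant at its lowest located minimum, by no more than 0.8 kcal/mol, in electronic energy in the gas phase: the two values count as about the same.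

Next comes a further level. On the same structures you find a barrier of 7.9 kcal/mol at M06-2X/6-31G(d)//B3LYP-D3(BJ)/def2-SVP in the gas phase, in electronic energy, above the reactant at its lowest located minimum. The full step carries a -51.8 kcal/mol reaction energy at M06-2X/6-31G(d)//B3LYP-D3(BJ)/def2-SVP in the gas phase, in electronic energy, between the reactant and the product, each at its lowest located minimum. And the shift? With B3LYP-D3(BJ)/def2-SVP as the reference, M06-2X/6-31G(d)//B3LYP-D3(BJ)/def2-SVP moves the barrier, counted from the reactant at its lowest located minimum, by no more than 0.5 kcal/mol, in electronic energy in the gas phase: the two values count as about the same.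

Now the basis set changes. Here the saddle point stands at a barrier of 8.8 kcal/mol at M06-2X/def2-TZVP//B3LYP-D3(BJ)/def2-SVP in the gas phase, in electronic energy, above the reactant at its lowest located minimum. From ylide to ring you now read a -48.9 kcal/mol reaction energy at M06-2X/def2-TZVP//B3LYP-D3(BJ)/def2-SVP in the gas phase, in electronic energy, between the reactant and the product, each at its lowest located minimum. The shift is the next thing to note. With B3LYP-D3(BJ)/def2-SVP as the reference, M06-2X/def2-TZVP//B3LYP-D3(BJ)/def2-SVP moves the barrier, counted from the reactant at its lowest located minimum, by no more than 0.4 kcal/mol, in electronic energy in the gas phase: the two values count as about the same.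

One level remains. For the closure of the ring it offers a barrier of 7.5 kcal/mol at PBE0-D3(BJ)/def2-SVP//B3LYP-D3(BJ)/def2-SVP in the gas phase, in electronic energy, above the reactant at its lowest located minimum. The whole step comes with a -51.2 kcal/mol reaction energy at PBE0-D3(BJ)/def2-SVP//B3LYP-D3(BJ)/def2-SVP in the gas phase, in electronic energy, between the reactant and the product, each at its lowest located minimum. What is the last shift on your list? With B3LYP-D3(BJ)/def2-SVP as the reference, PBE0-D3(BJ)/def2-SVP//B3LYP-D3(BJ)/def2-SVP moves the barrier, counted from the reactant at its lowest located minimum, by no more than 0.9 kcal/mol, in electronic energy in the gas phase: the two values count as about the same.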